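In `C/[N:3]=[N+:6](\C)[N-:7]C(=O)C(F)(F)F`, a chain of three nitrogen atoms, N3 bears a methyl group and is joined by a double bond to N6, which bears a second methyl group and a formal positive charge. N7, at the other end, bears a formal negative charge and a trifluoroacetyl group. In the terminal alkyne `C1CC1[C:5]#[CH:9]`, C5 carries the cyclopropyl group and C9 carries one hydrogen atom. Two new bonds join the outer nitrogens to the alkyne carbons, and the five atoms N3, N6, N7, C5 and C9 end up in one ring. The alkyne can lie two ways round, and that makes the fork. On path 1, N3-C9 and N7-C5 form, giving `C[N:3]1[CH:9]=[C:5](C2CC2)[N:7](C(=O)C(F)(F)F)[N:6]1C`; the carbon with the cyclopropyl group then stands next to the acylated nitrogen. On path 2, N3-C5 and N7-C9 form, giving `C[N:3]1[C:5](C2CC2)=[CH:9][N:7](C(=O)C(F)(F)F)[N:6]1C`; that carbon then stands next to N3 and its methyl group, and the acyl group stands next to the carbon that bears hydrogen. In each product, N3-N6 drops to a single bond and the triple bond C5-C9 becomes a double bond.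

The forecaster reasoned that the trifluoroacetyl group would pull electron density out of N7. N3 would then be the richer end of the chain. It reasoned that the cyclopropyl group would push density toward C9, and it thought that C5 would then be the carbon best able to accept a nucleophile. The forecaster argued that rich should meet poor, and that pairing would join N3 to C5 and N7 to C9. Path 1 would set the trifluoroacetyl and cyclopropyl groups on adjacent ring atoms, and the forecaster thought that they would hinder each other in the transition structure. Path 2 should place the cyclopropyl group beside the small methyl group on N3. The forecaster expected that path 2 would have the lower barrier. Energies are given in electronic energy at ωB97M-V/def2-TZVP//B3LYP-D3(BJ)/def2-SVP in the gas phase, unless something else is named, and a barrier is counted from the separated molecules. The blind forecast that path 2 would have the lower barrier does not hold: the barrier in electronic energy above the separated molecules at ωB97M-V/def2-TZVP//B3LYP-D3(BJ)/def2-SVP in the gas phase on path 2, 12.8 kcal/mol, and that on path 1, 12.3 kcal/mol, are about the same.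

Side by side, the barrier in electronic energy above the separated molecules at ωB97M-V/def2-TZVP//B3LYP-D3(BJ)/def2-SVP in the gas phase of path 1 and that of path 2 lie 0.5 kcal/mol apart, which counts as about the same. Path 1 and path 2 lie too close to name a winner.

The transition states come next. At the transition state of path 1 the reacting atoms form a ring of five atoms. For what follows, by bond order is meant the Wiberg bond order in the IAO basis, by charge the IAO charge, at B3LYP-D3(BJ)/def2-SVP. The transition state is early in both paths. The two paths are about the same in the mean share of their change in bond order that the two forming bonds have made, the charge on N3 and the charge on N7, all at the transition state. What differs between the two structures? The synchronicity at the transition state of path 2, 1.00, is larger than that at the transition state of path 1, 0.83. Among the forming bonds, N3-C5 and N7-C9 are about equally far along at the transition state of path 2. How is charge spread over the alkyne carbons? These atoms carry -0.20 e on C9 at the transition state of path 2 and -0.03 e on C5. The same two carbons carry -0.22 e on C9 at the transition state of path 1 and 0.01 e on C5. For a second pair of barriers, the barrier in electronic energy above the separated molecules at B3LYP-D3(BJ)/def2-SVP in the gas phase on path 2, 6.4 kcal/mol, and that on path 1, 5.6 kcal/mol, are about the same. Once the rings are closed, the reaction energy in electronic energy between the separate, relaxed molecules of the two sides at ωB97M-V/def2-TZVP//B3LYP-D3(BJ)/def2-SVP in the gas phase on path 1, -62.0 kcal/mol, is higher than that on path 2, -63.5 kcal/mol.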